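For `COC(=O)[C@@:5]12[N:1]=[N:3][C@@H:4]([N:8]=[N:10]1)[C:9](C)=[C:7]2CO>>COC(=O)[c:5]1[n:1][n:3][cH:4][c:9](C)[c:7]1CO.[N:8]#[N:10]`, the bonds that have to be broken are C5-N10 and N8-C4, and no pair of atoms unbonded on the left side is bonded on the right. As drawn, from left to right, this step is a retro-Diels-Alder loss of dinitrogen from the bicyclic adduct of an azine and an alkyne. The reactant is a single bicyclic molecule in which the bridgehead carbons C5 and C4 are linked by three bridges of two atoms each: N1 and N3, N10 and N8, C7 and C9. Each bridge is drawn with a double bond between its two atoms. The right side holds two molecules. One is dinitrogen, made of N8 and N10, the bridge cut away by the two broken bonds; N10-N8, drawn double in the reactant, is a triple bond in this molecule. The other is a six-membered ring of C5, N1, N3, C4, C9 and C7, with its two nitrogen atoms adjacent. In this ring C5-N1, C5-C7, C4-N3 and C4-C9 gain double-bond character, while N3-N1 and C7-C9, drawn double in the reactant, are drawn as ring bonds of the product. C5 and C4 are drawn as stereocentres in the reactant, and the ring on the right has none. C5 bears the methyl ester group, C4 a hydrogen, C7 a hydroxymethyl group and C9 a methyl group. Energies, geometries and harmonic frequencies alike come from B3LYP-D3(BJ)/def2-SVP, gas phase; the class is one in which one molecule becomes two; both reaction energies are taken between the separate, relaxed molecules of the two sides, the reactant side's energy being taken off the product side's. This step's reaction energy: -61.8 kcal/mol in electronic energy, -63.6 kcal/mol with zero-point energy; the correction is -1.8 kcal/mol. The correction is a change in zero-point energy, the energy that every vibration keeps even at absolute zero: one molecule ends as two, so some vibrations have turned into free motion, and the product side holds less zero-point energy. Across all classes, over 8,900 computed steps in which one molecule becomes two (none larger than 27 non-hydrogen atoms), the corrections have their median at -3.7 kcal/mol; -5.0 kcal/mol to -2.4 kcal/mol holds four in five; for any such step of a class not counted here the rule by the count of molecules says: take 3.7 kcal/mol off its electronic reaction energy; margin 1.3 kcal/mol. In this one class 54 steps are counted: median correction -2.4 kcal/mol, four fifths of them between -2.5 kcal/mol and -2.2 kcal/mol; the step told here stands over that range. The class's own rule puts the reaction energy with zero-point energy of a further step of the class at its electronic reaction energy less 2.4 kcal/mol, margin 0.2 kcal/mol (how far that range reaches from its median: at least four in five of the counted steps stay within that margin); the margins told here describe the correction's spread, not the reaction energy's accuracy. For this step the count of molecules alone leads to -65.5 kcal/mol, the calculation to -63.6 kcal/mol: a gap of 1.9 kcal/mol, outside the count's margin of 1.3 kcal/mol. The class's rule, worked likewise: -61.8 kcal/mol less 2.4 kcal/mol gives -64.2 kcal/mol, and that lies 0.6 kcal/mol from the computed -63.6 kcal/mol, outside the class's margin of 0.2 kcal/mol; the nearer estimate is the class's.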